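`O=[C:3]=[CH:5]Cl.C[CH:1]=[O:9]>>C[C@@H:1]1[C@H:5](Cl)[C:3](=O)[O:9]1`

`O=[C:3]=[CH:5]F.C[CH:1]=[O:9]>>C[C@H:1]1[C@@H:5](F)[C:3](=O)[O:9]1`

Read from left to right, both reactions drawn here are of one class: each is a [2+2] cycloaddition of a ketene with a carbonyl compound to a beta-lactone.

The single change between the two structures is the halogen on C5: a chlorine atom in the chloro member, a fluorine atom in the fluoro member. In both members one partner is a ketene, in which C3 is double-bonded to an oxygen atom and to C5, and C5 also carries a hydrogen atom. The other partner is acetaldehyde, whose carbonyl carbon C1 bears a methyl group and a hydrogen atom and is double-bonded to O9. Two bonds form in each reaction: C5-C1 and C3-O9. No bond breaks as drawn; C5-C3 and C1-O9 each drop to a single bond. The halogen therefore stands directly on a reacting atom, one end of the new C5-C1 bond. Each product is a beta-lactone, a four-membered ring of C1, C5, C3 and O9, with the halogen still on C5, the methyl group on C1 and a carbonyl oxygen on C3.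

All barriers here are electronic energies from one level, B3LYP-D3(BJ)/def2-SVP; each structure is the one optimised in the gas phase, with the solvent model added by a single-point calculation; for either member a barrier is the height above the separated molecules; a gap is called only where it is larger than 1.0 kcal/mol.

For the chloro member the barrier in the gas phase is 14.2 kcal/mol, for the fluoro member it is 9.1 kcal/mol; the gap is 5.1 kcal/mol, and the lower barrier is the fluoro member's.

The chloro member's barrier stands at 14.6 kcal/mol and the fluoro member's at 10.1 kcal/mol in a conductor-like polarizable continuum model of acetonitrile; the fluoro member's is the lower by 4.5 kcal/mol.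

The chloro member's barrier moves by +0.4 kcal/mol from the gas phase to the conductor-like model of acetonitrile, the fluoro member's by +1.0 kcal/mol; with its sign, as the fluoro member's barrier less the chloro member's, the gap reads -5.1 kcal/mol and then -4.5 kcal/mol: a move of 0.6 kcal/mol.

Taking the counted pairs of the class together, 455 pairs of 355 reactions, a gap moves by 0.7 kcal/mol in the median where a barrier moves by 0.9 kcal/mol (sizes alone), and by 1.5 kcal/mol or less in eight pairs of ten; where the gap is called in the gas phase, in 332 pairs, the order holds in the conductor-like model of acetonitrile in 306, turns in 5 and is too close to call in 21; this pair is one of those counted.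

Should a further pair of this class come up, the gap in the conductor-like model of acetonitrile is usually found within 1.5 kcal/mol of the gap in the gas phase; the barriers themselves move somewhat further: 0.9 kcal/mol in the median against 0.7 kcal/mol, less than twice as far; how true the continuum model is lies outside these numbers.

Worked on this pair: a move of 0.6 kcal/mol, within the allowance of 1.5 kcal/mol; the fluoro member has the lower barrier in the gas phase and in the conductor-like model of acetonitrile alike: the order holds.

How often such an estimate holds was counted on some computed cases of the class; for further cases it may hold less often.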